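`O=Cc1ccc([C:1]2=[CH:6][C:7](=[O:2])[C:9](=[O:8])[O:10]2)cc1`

Notes to self, so I can rebuild this later. The five-membered ring is C1, C6, C7, C9 and O10. C1 carries a phenyl ring with a formyl group in the para position, and it is also bonded to the ring oxygen O10 and doubly bonded to C6, which has one hydrogen. C7 and C9 are neighbours, each with its own carbonyl oxygen, O2 on C7 and O8 on C9, and C9 is bonded to O10, which completes the ring.

As drawn: `O=Cc1ccc([C:1]2=[CH:6][C:7](=[O:2])[C:9](=[O:8])[O:10]2)cc1>>O=Cc1ccc([C:1]([CH:6]=[C:7]=[O:2])=[O:10])cc1.[C-:9]#[O+:8]`.

The step drawn here, read from left to right, is a loss of carbon monoxide from a furan-2,3-dione to an alpha-oxoketene.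

Reading the two sides, O10-C9 and C9-C7 break, and no new bond forms. C9 leaves with O8, O10-C1 rises to a double bond, C6-C1 drops to a single bond, and C7-C6 rises to a double bond. That leaves a ketone at C1 and a ketene running from C6 through C7 to O2.

How high should this be? The forecaster reasoned that two adjacent carbonyl carbons with dipole repulsion would leave both breaking bonds weak. It thought that extruding so stable a diatomic should be an accessible path. It expected the formyl group to lower the barrier a little and leave its nature alone. It pictured one concerted cleavage of two bonds, and it judged that such a cleavage should suit a thermal process on mild heating. The forecaster argued that the two lost bonds would be paid back by the triple bond of carbon monoxide, a ketene and a ketone carbonyl. It expected the balance in electronic energy to come out on the uphill side.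

Now the calculation. Barriers are counted from the reactant at its lowest located minimum; unless something else is named they are given in electronic energy, in the gas phase, at ωB97M-V/def2-TZVP//B3LYP-D3(BJ)/def2-SVP. On that footing the step has a barrier of 27.7 kcal/mol in electronic energy above the reactant at its lowest located minimum at ωB97M-V/def2-TZVP//B3LYP-D3(BJ)/def2-SVP in the gas phase. The blind forecast of 31.0 kcal/mol for the barrier in electronic energy above the reactant at its lowest located minimum at ωB97M-V/def2-TZVP//B3LYP-D3(BJ)/def2-SVP in the gas phase came out 3.3 kcal/mol too high.

Then the kinds of energy, starting from that bare electronic value. Zero-point energy comes in, and the step has a barrier of 25.0 kcal/mol in electronic energy with zero-point energy above the reactant at its lowest located minimum at ωB97M-V/def2-TZVP//B3LYP-D3(BJ)/def2-SVP in the gas phase. Enthalpy is next, with a barrier of 25.7 kcal/mol in enthalpy above the reactant at its lowest located minimum at ωB97M-V/def2-TZVP//B3LYP-D3(BJ)/def2-SVP in the gas phase. Harmonic free energy then gives a barrier of 23.4 kcal/mol in free energy (harmonic, 1 atm) above the reactant at its lowest located minimum at ωB97M-V/def2-TZVP//B3LYP-D3(BJ)/def2-SVP in the gas phase.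

Grimme's treatment of low modes gives each vibration an entropy between that of a harmonic oscillator and that of a free rotor, the softer the vibration the closer to the rotor, while zero-point energy and enthalpy stay harmonic. With low modes handled this way, the step has a barrier of 23.9 kcal/mol in free energy (low modes after Grimme, 1 atm) above the reactant at its lowest located minimum at ωB97M-V/def2-TZVP//B3LYP-D3(BJ)/def2-SVP in the gas phase.

The remaining choice is the standard state. The harmonic treatment there gives a barrier of 23.4 kcal/mol in free energy (harmonic, 1 M) above the reactant at its lowest located minimum at ωB97M-V/def2-TZVP//B3LYP-D3(BJ)/def2-SVP in the gas phase. Grimme's low modes give a barrier of 23.9 kcal/mol in free energy (low modes after Grimme, 1 M) above the reactant at its lowest located minimum at ωB97M-V/def2-TZVP//B3LYP-D3(BJ)/def2-SVP in the gas phase.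

Where does the step lead? The path has an 11.8 kcal/mol reaction energy in electronic energy between the minima at the two ends of the path at ωB97M-V/def2-TZVP//B3LYP-D3(BJ)/def2-SVP in the gas phase. It also carries an 18.7 kcal/mol reaction energy in electronic energy between the minima at the two ends of the path at B3LYP-D3(BJ)/def2-SVP in the gas phase. The separated products give a 13.7 kcal/mol reaction energy in electronic energy between the separate, relaxed molecules of the two sides at ωB97M-V/def2-TZVP//B3LYP-D3(BJ)/def2-SVP in the gas phase. The blind forecast of 6.0 kcal/mol for the reaction energy in electronic energy between the separate, relaxed molecules of the two sides at ωB97M-V/def2-TZVP//B3LYP-D3(BJ)/def2-SVP in the gas phase came out 7.7 kcal/mol too low.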